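In `C/[C:1](=[CH:7]/[C:9](C(F)(F)F)=[O:2])[O:3][C:8](=O)c1ccc(C#N)cc1>>C[C:1](/[CH:7]=[C:9](/C(F)(F)F)[O:2][C:8](=O)c1ccc(C#N)cc1)=[O:3]`, the bond to be made is O2-C8 and the bond to be broken is O3-C8. The step drawn here, read from left to right, is a 1,5-shift of an acyl group between the two oxygens of an enol ester of a 1,3-dicarbonyl compound.

The reactant has a methyl group on C1 and a trifluoromethyl group on C9, and C7, which bears one hydrogen, links these two carbons. C1 also bears O3 and is double-bonded to C7. C9 is a ketone carbon, and O2 is its carbonyl oxygen. O3 is the ester oxygen that joins C1 to C8. C8 is the carbonyl carbon of the acyl group; it bears an unlabelled carbonyl oxygen and an aryl ring, and that ring carries a cyano group para to C8. As drawn, O3 and C9 stand cis across the C1-C7 double bond. The atoms O2, C9, C7, C1, O3 and C8 are linked in that order as an open chain in the reactant, with O2 at one end and C8 at the other.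

Four further bonds of that chain change along with the two named at the outset. C1-O3 rises to a double bond, and C9-C7 rises to a double bond. O2-C9 drops to a single bond, and C7-C1 drops to a single bond. The product is again an enol ester, with the acyl group now on O2. C9 now bears O2 beside the trifluoromethyl group, and C1 is a ketone carbon bearing the methyl group and O3 as its carbonyl oxygen. O2 and C1 stand cis across the new double bond between C7 and C9.

Barriers from the reactant at its lowest located minimum, in electronic energy, in the gas phase, on geometries optimised at B3LYP-D3(BJ)/def2-SVP. At B3LYP-D3(BJ)/def2-SVP this step's barrier is 15.7 kcal/mol, at B3LYP-D3(BJ)/def2-TZVP 15.8 kcal/mol: a move by +0.1 kcal/mol. For that change the class's median is -0.1 kcal/mol over 208 steps computed alike; eight of ten lie between -0.5 kcal/mol and +0.7 kcal/mol; this step lies inside that span. A small median move, -0.1 kcal/mol: what counts on a next step of this class computed alike is the allowance, 0.8 kcal/mol around the barrier at B3LYP-D3(BJ)/def2-SVP with the median added: it held in eight of ten or more of these steps. On this step itself 15.7 kcal/mol with the median added gives 15.6 kcal/mol, 0.2 kcal/mol from the 15.8 kcal/mol at B3LYP-D3(BJ)/def2-TZVP: within that allowance; taken as it is, the barrier at B3LYP-D3(BJ)/def2-SVP misses that at B3LYP-D3(BJ)/def2-TZVP by 0.1 kcal/mol; this step is one of the 208 steps counted.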